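`c1ccc(-c2cn[c:5]([N:8]=[N+:9]=[N-:4])[n:3]c2)nc1`

The bonds to be made and broken among C5, N3, N4, N8 and N9 are read from the labelled reaction `c1ccc(-c2cn[c:5]([N:8]=[N+:9]=[N-:4])[n:3]c2)nc1>>c1ccc(-c2cn[c:5]3[n:8][n:9][n:4][n:3]3c2)nc1`. As drawn, from left to right, this step is an azide-tetrazole ring closure.

The one bond that has to be made is N3-N4, and the drawing shows no bond that has to be broken. On the left stands a neutral molecule built on a pyrimidine ring, six-membered, with two ring nitrogens. One of these is N3, and the two flank C5. C5 carries the azide chain through N8; N8 is bonded to N9, and N9 to the terminal atom N4, which has no other neighbour. The chain bears two formal charges, plus on N9 and minus on N4. At the ring carbon para to C5 sits a pyridine ring, attached through its carbon next to the pyridine nitrogen.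

On the right stands an isomer of that molecule, with the same atoms and a further ring. The new N3-N4 bond closes a five-membered ring of C5, N8, N9, N4 and N3, a tetrazole ring with four nitrogens and one carbon. This ring shares C5 and N3 with the six-membered ring, and N3 is the nitrogen at the fusion, bonded to three ring neighbours. The product is drawn with formal charges on none of its atoms. C5-N8 gains double-bond character, and this bond now belongs to the new ring.

All energies are electronic energies in the gas phase; one set of geometries, optimised at B3LYP-D3(BJ)/def2-SVP, serves both levels; reaction energies are differences between the reactant and the product, each at its lowest located minimum. This step's reaction energy is 2.5 kcal/mol at M06-2X/def2-TZVP and 0.3 kcal/mol at ωB97M-V/def2-TZVP, a shift of -2.2 kcal/mol. Within the class, over 401 counted steps, the same change of level shifts the reaction energy by -2.4 kcal/mol in the median, by -2.9 kcal/mol to -2.2 kcal/mol in eight of ten; among those counted, this step lies at the upper end of that span. Given a further step of the class, take 2.4 kcal/mol off its reaction energy at M06-2X/def2-TZVP to estimate the one at ωB97M-V/def2-TZVP; the margin is 0.5 kcal/mol, that span's farthest reach from its median; the margin is on the shift between the two levels alone, not on how accurate either level is. For this step the rule yields 2.5 kcal/mol less 2.4 kcal/mol, that is 0.1 kcal/mol, against 0.3 kcal/mol at ωB97M-V/def2-TZVP, 0.2 kcal/mol away, inside the margin.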